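In `CC[S:1]([CH2:8][CH3:7])=[N:9]S(=O)(=O)c1c(F)c(F)c(F)c(F)c1F>>[CH2:7]=[CH2:8].CC[S:1][NH:9]S(=O)(=O)c1c(F)c(F)c(F)c(F)c1F` the bonds to be made and broken are H7-N9, which forms, and H7-C7 and C8-S1, which break. As drawn, from left to right, this step is a syn elimination of a sulfilimine over five centres, the nitrogen taking the beta hydrogen, giving an alkene and a sulfenamide. The reactant `CC[S:1]([CH2:8][CH3:7])=[N:9]S(=O)(=O)c1c(F)c(F)c(F)c(F)c1F` has a three-coordinate sulfur, S1, that carries two ethyl groups and a double bond to N9. One of these ethyl groups is the reacting one: its methylene carbon C8 is bonded to S1, and its methyl carbon C7 bears H7 among its three hydrogens. N9 has no hydrogen in the reactant; its neighbours are S1 and the sulfur of a sulfonyl group, and that sulfonyl sulfur bears two oxygens and a benzene ring with a fluorine atom on each of its five remaining ring carbons. Read along the drawn bonds, H7, C7, C8, S1 and N9 make an open chain of five atoms, with H7 at one end and N9 at the other. N9, the atom that takes up H7, is bonded to S1, the atom that gives up C8. C7-C8 rises to a double bond. These two carbons make up the alkene `[CH2:7]=[CH2:8]`. In the sulfenamide `CC[S:1][NH:9]S(=O)(=O)c1c(F)c(F)c(F)c(F)c1F`, S1 bears one ethyl group and a single bond to N9, and N9 bears the former H7 and the sulfonyl group. Barriers from the reactant at its lowest located minimum, in electronic energy, in the gas phase, on geometries optimised at B3LYP-D3(BJ)/def2-SVP. 23.2 kcal/mol at B3LYP/def2-SVP, 23.7 kcal/mol at B3LYP-D3(BJ)/def2-SVP: this step's barrier moves by +0.5 kcal/mol between the two. The median move among 95 steps of its class computed alike is 0.0 kcal/mol; the middle eight tenths reach from -0.8 kcal/mol to +0.8 kcal/mol: this step lies inside that span. At 0.0 kcal/mol the class's median move adds little, so the allowance matters most; the class's median added to the barrier at B3LYP/def2-SVP estimates the barrier at B3LYP-D3(BJ)/def2-SVP for a next step computed alike, 0.8 kcal/mol being the allowance: the sum lay that near in eight of ten or more of the steps counted. This step's own barriers, 23.2 kcal/mol at B3LYP/def2-SVP and 23.7 kcal/mol at B3LYP-D3(BJ)/def2-SVP, differ by 0.5 kcal/mol; with the median added the sum reads 23.2 kcal/mol and misses by 0.5 kcal/mol: within the allowance. The 95 steps counted include this step. With the geometries unchanged, a better level, ωB97M-V/def2-TZVP, gives this step a barrier of 35.1 kcal/mol.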